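Two new bonds have to be made in this reaction, and the atom labels say where: `C[C:4]#[N+:2][O-:5].CN(C)C(=O)[C:6]#[N:7]>>CN(C)C(=O)[c:6]1[o:5][n:2][c:4](C)[n:7]1`. The step drawn here, read from left to right, is a 1,3-dipolar cycloaddition of a nitrile oxide to a nitrile. The new bonds are C4-N7 and O5-C6, and each of them joins an end of one molecule to an end of the other. The nitrile oxide `C[C:4]#[N+:2][O-:5]` is a small molecule built on a chain of three atoms, C4, N2 and O5. C4 carries a methyl group and is tied to N2 by a triple bond. N2 is tied to O5 by a single bond, with the formal plus charge on N2 and the formal minus charge on O5. The nitrile `CN(C)C(=O)[C:6]#[N:7]` has its triple bond between C6 and N7. N7 is the open end of the molecule and bears no other group. C6 bears the dimethylamide group, attached through the carbonyl carbon, and the amide nitrogen carries two methyl groups of its own. Neither the amide group nor the methyl group on C4 has a bond on the list of changes. C4-N2 drops from a triple bond to a bond of the new ring. N7-C6 likewise drops from a triple bond to a bond of the new ring. At the saddle point the reacting atoms form a ring of five atoms. The product `C[c:4]1[n:2][o:5][c:6](C(=O)N(C)C)[n:7]1` is a neutral heterocycle with no formal charges left on N2 or O5, and its new ring carries the methyl group on C4 and the dimethylamide group on C6. Barriers from the separated molecules, in electronic energy, in the gas phase, on geometries optimised at B3LYP-D3(BJ)/def2-SVP. +3.2 kcal/mol: by so much this step's barrier moves from B3LYP-D3(BJ)/def2-SVP, 8.0 kcal/mol, to ωB97M-V/def2-TZVP, 11.2 kcal/mol. Over 56 steps of the class, computed alike, that change has a median of +3.8 kcal/mol; its middle eight tenths run from +3.1 kcal/mol to +4.5 kcal/mol: this step lies inside that span. Add the class's median to a barrier at B3LYP-D3(BJ)/def2-SVP: in eight of ten or more of these steps the sum lay within 0.7 kcal/mol of the barrier at ωB97M-V/def2-TZVP; on a next step of the class allow for as much. For this step too the sum came within the allowance: 11.8 kcal/mol, 0.6 kcal/mol from its barrier at ωB97M-V/def2-TZVP; taken as it is, the barrier at B3LYP-D3(BJ)/def2-SVP misses that at ωB97M-V/def2-TZVP by 3.2 kcal/mol; this step is itself among the 56 steps counted.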